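`CN(C)C(=O)[C@H:6]1[CH:5]=[CH:4][CH:7]=[CH:2]1`

Let us take a hydrogen shift today, and start with the bonds. One bond has to be made, H6-C2, and one has to be broken, H6-C6. Look at the reactant, `CN(C)C(=O)[C@H:6]1[CH:5]=[CH:4][CH:7]=[CH:2]1`. It is a five-membered carbon ring. C6 carries both the dimethylamide group and H6, and its ring neighbours are C5 on one side and C2 on the other. The product is `CN(C)C(=O)[C:6]1=[CH:5][CH:4]=[CH:7][CH2:2]1`. There the former H6 stands on C2, the carbon next door, and the amide group stays on C6.

What else changes in the drawing? C6-C5 rises to a double bond, and so does C4-C7. C5-C4 drops to a single bond, and so does C7-C2. So the two double bonds of the ring move round by one position while the hydrogen moves from one carbon to its neighbour.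

Now the questions you want answered. How high is the top of the path? Where on the path does it lie? How do the two bonds to H6 stand at each end of the stretch?

Two conventions come next. On the energies, barriers are counted from the minimum at the reactant end of the path; unless something else is named they are given in electronic energy, in the gas phase, at B3LYP-D3(BJ)/def2-SVP. On the bonds, by bond order is meant the Wiberg bond order in the IAO basis.

Start at the reactant end and keep your eye on H6 and its two carbons. How long is each contact there, and what has the molecule paid? In the calculation, 3% into the stretch of the path in which the bonds change, the electronic energy at B3LYP-D3(BJ)/def2-SVP in the gas phase stands at 10.8 kcal/mol above the minimum at the reactant end of the path; H6-C2 is 1.88 Å long (bond order 0.04), H6-C6 is 1.12 Å long (0.81).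

Does the path pause anywhere between here and the product? As computed, the path runs in one stage. Where is the top? You find that the transition state comes at 49% of the stretch of the path in which the bonds change. Measured another way, judged by how far the bond changes have come, the transition state is central.

And the two bonds to H6, where does each one pass its midpoint? For the bond being made, H6-C2 reaches half of its change at 53% of the stretch of the path in which the bonds change. For the bond being broken, H6-C6 reaches half of its change at 49% of that stretch.

How high is the top, then? The path itself has a 23.3 kcal/mol barrier in electronic energy above the minimum at the reactant end of the path at B3LYP-D3(BJ)/def2-SVP in the gas phase. A second energy on the same geometries yields a 23.9 kcal/mol barrier in electronic energy above the minimum at the reactant end of the path at ωB97M-V/def2-TZVP//B3LYP-D3(BJ)/def2-SVP in the gas phase.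

Now go over the top and on toward the product end. Look at the same three atoms again, H6, C2 and C6, and read the two lengths and the two bond orders as you did at the start. On that side, 96% into the stretch of the path in which the bonds change, the electronic energy at B3LYP-D3(BJ)/def2-SVP in the gas phase stands at 4.4 kcal/mol above the minimum at the reactant end of the path; H6-C2 is 1.13 Å long (bond order 0.83), H6-C6 is 1.84 Å long (0.04).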